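On seeing `O=[c:5]1[o:8][c:3](-c2ccc(-c3ccco3)o2)[n:9][s:7]1>>O=[C:5]=[O:8].c1coc(-c2ccc([C:3]#[N+:9][S-:7])o2)c1`, the forecaster thought first of how demanding it should be to take this ring apart.

What does the drawing hold? The ring has five members: C5, O8, C3, N9 and S7. C5 carries the carbonyl oxygen outside the ring, and C3 carries a furan ring that bears a second furan ring. C3-O8 and S7-C5 break, and C5 leaves with both of its oxygens as carbon dioxide. C3, N9 and S7 stay joined as a chain, with a triple bond between C3 and N9, a formal positive charge on N9 and a formal negative charge on the terminal S7. As drawn, from left to right, this step is a loss of carbon dioxide from a 1,3,4-oxathiazol-2-one to a nitrile sulfide.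

How high should the barrier be? The forecaster reasoned that a carbon-sulfur bond would have to stretch considerably before the triple bond could be complete. The forecaster judged that the furan rings should ease the barrier only a little because it mistakenly saw them as remote from the bonds that break, when the nearer ring is in fact bonded directly to C3, one end of the breaking C3-O8 bond. It concluded with a single figure for the barrier.

How long should the two breaking bonds be at the saddle point? The forecaster reasoned that C3-O8 would start shorter and stiffer, and that its breaking would let C3 move toward the triple bond. The forecaster reasoned that S7-C5 would start longer and softer, so it should stretch further by the saddle point. It concluded with one figure for each bond.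

Where on the path should the saddle point sit? The forecaster reasoned that the step would be roughly thermoneutral in enthalpy, and that entropy would help the free energy. It concluded that the saddle point should be central.

Now the calculation takes up the same questions, and what follows is free energy (harmonic, 1 M) at ωB97X-D/def2-TZVP on geometries from B3LYP-D3(BJ)/def2-SVP in the gas phase wherever nothing else is named, with each barrier counted from the minimum at the reactant end of the path. First comes the height of the climb. The barrier in free energy (harmonic, 1 M) above the minimum at the reactant end of the path in the gas phase, always with the saddle point and the minima on both sides as optimised at B3LYP-D3(BJ)/def2-SVP, comes to 31.0 kcal/mol at B3LYP-D3(BJ)/def2-SVP, 30.4 kcal/mol at B3LYP-D3(BJ)/def2-TZVP, 38.2 kcal/mol at M06-2X/def2-TZVP, 38.0 kcal/mol at PBE0-D3(BJ)/def2-TZVP and 38.3 kcal/mol at ωB97X-D/def2-TZVP. The blind forecast of 32.0 kcal/mol for the barrier in free energy (harmonic, 1 M) above the minimum at the reactant end of the path at ωB97X-D/def2-TZVP//B3LYP-D3(BJ)/def2-SVP in the gas phase was 6.3 kcal/mol too low. At the far end of the path stands a reaction energy in free energy (harmonic, 1 M) between the minima at the two ends of the path at ωB97X-D/def2-TZVP//B3LYP-D3(BJ)/def2-SVP in the gas phase that comes to 8.0 kcal/mol. At this level and between these minima, that is further uphill than the forecaster's guess of a roughly thermoneutral step helped by entropy.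

Next come the lengths, bond by bond. The optimised structures show C3-O8 at 1.37 Å at the reactant end of the path and C3-O8 at 2.04 Å at the transition state. The forecast of 1.85 Å for C3-O8 was 0.19 Å too short.

The carbon-sulfur bond of the ring comes next, with S7-C5 at 1.79 Å at the reactant end of the path and S7-C5 at 2.17 Å at the transition state. The forecast of 2.35 Å for S7-C5 was 0.18 Å too long.

For the look of the saddle point, by bond order is meant the Wiberg bond order in the IAO basis, by charge the IAO charge, at B3LYP-D3(BJ)/def2-SVP. The two breaking bonds stand at a C3-O8 bond order of 0.28 at the transition state and an S7-C5 bond order of 0.54. Beside them the structure has a C3-N9 bond order of 2.18 and a C5-O8 bond order of 1.53. The ring oxygen appears as O8 with a charge of -0.30 e at the reactant end of the path and as O8 with a charge of -0.43 e at the transition state. The sulfur appears as S7 with a charge of 0.35 e at the reactant end of the path and as S7 with a charge of 0.12 e at the transition state.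

What remains is the position of the saddle point on the path. The path runs in one stage, with a synchronicity of 0.79 at the transition state. Along the path S7-C5 lags behind C3-O8. C3-O8 stands at 73% of its change in bond order at the transition state, while S7-C5 stands at 48% of its change in bond order. The two breaking bonds have made 60% of their change in bond order on average. The blind forecast that the transition state would be central does not hold: the saddle point is late.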